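`C[C@H:1]1[CH:3]=[C:6](c2ccc(C(F)(F)F)cc2)[CH2:2][C:9](=O)[O:8]1`

Both lactones are six-membered rings made up of C1, C3, C6, C2, C9 and O8, and the members are `C[C@H:1]1[CH:3]=[C:6](c2ccc(C(F)(F)F)cc2)[CH2:2][C:9](=O)[O:8]1` and `C[C@@H:1]1[CH:3]=[C:6](Br)[CH2:2][C:9](=O)[O:8]1`. Each carries a methyl group on C1, the ring carbon bonded to O8. C9 is the carbonyl carbon, C2 is the methylene between C9 and C6, and the ring double bond runs from C3 to C6. The members differ in one group, the one on C6: a 4-(trifluoromethyl)phenyl ring in one, a bromine atom in the other. C6 itself neither gains nor loses a neighbour, but it stands next to C2, an atom that loses a bond. Two bonds break, C2-C9 and C1-O8, and C9 leaves with O8 as carbon dioxide. O8-C9 rises to a double bond. C2-C6 and C3-C1 each rise to a double bond, while C6-C3 drops to a single bond. The dienes left behind are `C=C(/C=C/C)c1ccc(C(F)(F)F)cc1` and `C=C(Br)/C=C/C`.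

From the structures, the forecaster expected positive character to build up over C1, C3 and C6. The forecaster reasoned that an aryl ring on C6 could spread this charge even with the trifluoromethyl group at its far end. It expected that ring to extend conjugation across the developing diene. The forecaster thought a bromine would give only weak help to such a charge. The forecaster expected the 4-(trifluoromethyl)phenyl member to have the lower barrier, and it guessed a size for the gap.

What follows is electronic energy at ωB97M-V/def2-TZVP on geometries from B3LYP-D3(BJ)/def2-SVP in the gas phase wherever nothing else is named, with each barrier counted from the reactant at its lowest located minimum. The blind forecast that the 4-(trifluoromethyl)phenyl member would have the lower barrier holds: the barrier in electronic energy above the reactant at its lowest located minimum at ωB97M-V/def2-TZVP//B3LYP-D3(BJ)/def2-SVP in the gas phase for the bromo member, 41.0 kcal/mol, is higher than that for the 4-(trifluoromethyl)phenyl member, 38.3 kcal/mol. The blind forecast of 2.0 kcal/mol for the gap by which the 4-(trifluoromethyl)phenyl member would lie below the other, both barriers taken in electronic energy above the reactant at its lowest located minimum at ωB97M-V/def2-TZVP//B3LYP-D3(BJ)/def2-SVP in the gas phase, came out 0.7 kcal/mol too small, which counts as a hit. Counted as one change on C6, the barrier in electronic energy above the reactant at its lowest located minimum at ωB97M-V/def2-TZVP//B3LYP-D3(BJ)/def2-SVP in the gas phase of the 4-(trifluoromethyl)phenyl member lies 2.7 kcal/mol below that of the bromo member.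

Now to the saddle points. The group sits on C6, and C6 is bonded to C2. The bond to ask about next is C2-C9. C2-C9 at the transition state of the 4-(trifluoromethyl)phenyl member, 1.70 Å, is shorter than that bond at the transition state of the bromo member, 1.74 Å. The other breaking bond is C1-O8. The two saddle points have C2-C9 at 1.70 Å and C1-O8 at 2.25 Å at the transition state of the 4-(trifluoromethyl)phenyl member, and C2-C9 at 1.74 Å and C1-O8 at 2.22 Å at the transition state of the bromo member. By bond order is meant the Wiberg bond order in the IAO basis, at B3LYP-D3(BJ)/def2-SVP. Turning to C1-O8, the two members are about the same in the C1-O8 distance and the mean share of their change in bond order that the two breaking bonds have made, all at the transition state. Within each structure, at the transition state of the 4-(trifluoromethyl)phenyl member, C2-C9 is less advanced than C1-O8, and at the transition state of the bromo member, C2-C9 is less advanced than C1-O8.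

How evenly do the two bonds change? In the calculation, the synchronicity at the transition state of the bromo member, 0.62, is larger than that at the transition state of the 4-(trifluoromethyl)phenyl member, 0.56. As for where the saddle point falls on the path, the transition state is central in both members. At the end of the step, with carbon dioxide gone, the reaction energy in electronic energy between the separate, relaxed molecules of the two sides at ωB97M-V/def2-TZVP//B3LYP-D3(BJ)/def2-SVP in the gas phase for the 4-(trifluoromethyl)phenyl member, 3.3 kcal/mol, is higher than that for the bromo member, 2.1 kcal/mol. Last come the barriers on the geometries' own terms, where the barrier in electronic energy above the reactant at its lowest located minimum at B3LYP-D3(BJ)/def2-SVP in the gas phase for the bromo member, 35.2 kcal/mol, is higher than that for the 4-(trifluoromethyl)phenyl member, 32.7 kcal/mol.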